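The bonds at stake carry the labels of `N#CC[N:7]=[N+:3]=[N-:9].CCCC[C:1]#[CH:2]>>CCCC[c:1]1[n:9][n:3][n:7](CC#N)[cH:2]1`: N7-C2 forms and N9-C1 forms. N7 is the azide nitrogen that bears the cyanomethyl group, N9 is the terminal azide nitrogen, C2 is the alkyne carbon with its hydrogen, and C1 is the alkyne carbon that bears the butyl chain. No bond is drawn as breaking. C2-C1 is drawn triple in `C#CCCCC`, N3-N9 is drawn double in `N#CCN=[N+]=[N-]`, and both stand in the five-membered ring of `CCCCc1cn(CC#N)nn1`.

The step drawn here, read from left to right, is a 1,3-dipolar cycloaddition of an azide to an alkyne.

At which level was the saddle point found? The saddle point and the minima on both sides were optimised at B3LYP-D3(BJ)/def2-SVP, and each further level in this text is a single point on those geometries. Here the level is B3LYP-D3(BJ)/def2-SVP in the gas phase, energies are told in electronic energy and a barrier is measured from the separated molecules, save where something else is named.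

How high is the barrier at the level that found the saddle point? The calculation arrives at a 13.5 kcal/mol barrier at B3LYP-D3(BJ)/def2-SVP in the gas phase, in electronic energy, above the separated molecules. And what separates the two ends of the step? Between them stands a -74.2 kcal/mol reaction energy at B3LYP-D3(BJ)/def2-SVP in the gas phase, in electronic energy, between the separate, relaxed molecules of the two sides.

What are these two numbers when the basis set changes and the functional stays as it is? Single points on those geometries yield a 17.0 kcal/mol barrier at B3LYP-D3(BJ)/def2-TZVP//B3LYP-D3(BJ)/def2-SVP in the gas phase, in electronic energy, above the separated molecules. For the step from end to end, they yield a -66.2 kcal/mol reaction energy at B3LYP-D3(BJ)/def2-TZVP//B3LYP-D3(BJ)/def2-SVP in the gas phase, in electronic energy, between the separate, relaxed molecules of the two sides. Going from B3LYP-D3(BJ)/def2-SVP to B3LYP-D3(BJ)/def2-TZVP//B3LYP-D3(BJ)/def2-SVP, in electronic energy in the gas phase, raises the barrier, counted from the separated molecules, by 3.5 kcal/mol.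

And what are they with another functional and another basis set at once? The remaining single points, on the same geometries, return a 19.5 kcal/mol barrier at M06-2X/6-311+G(d,p)//B3LYP-D3(BJ)/def2-SVP in the gas phase, in electronic energy, above the separated molecules. For the step from end to end, they return a -72.9 kcal/mol reaction energy at M06-2X/6-311+G(d,p)//B3LYP-D3(BJ)/def2-SVP in the gas phase, in electronic energy, between the separate, relaxed molecules of the two sides. Going from B3LYP-D3(BJ)/def2-SVP to M06-2X/6-311+G(d,p)//B3LYP-D3(BJ)/def2-SVP, in electronic energy in the gas phase, raises the barrier, counted from the separated molecules, by 6.0 kcal/mol.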